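What could the forecaster see, and what could it not? It had the reaction as drawn, `C[C:8]([OH:1])([NH:4][C:9](O)=[O:3])[CH3:2]>>C[C:8](=[O:1])[NH:4][C:9](O)([OH:3])[CH3:2]`. It also had the list of bonds that change, the level and the medium. It had no number from the calculation: no energy, no length, no bond order.

What do the structures alone settle? On the left, C8 carries the hydroxyl O1-H1, the methyl carbon C2, a second methyl group and N4. N4 links C8 to C9, and C9 carries a hydroxyl group and the doubly bonded O3. On the right, C2 stands on C9, the former H1 stands on O3, and O1 is a carbonyl oxygen on C8. So C9-C2 and O3-H1 form, and C2-C8 and O1-H1 break. C8-O1 rises to a double bond and C9-O3 drops to a single bond.

Everything past that point was expectation. The forecaster pictured a methyl carbon migrating from C8 to C9 across the single bridging atom N4. It reasoned that this shift needs a tight four-center arrangement with C2 partly bonded to both termini. It argued, mistakenly, that a saturated carbon has no suitable orbitals to hold two partial bonds at once (a migrating methyl carbon holds two in a Wagner-Meerwein shift), and it added that the nitrogen lone pair could help only weakly. The forecaster reasoned that the barrier should come from this methyl shift. It reasoned that the two ends should lie close in energy, so the transition state should sit at the centre of the path. It expected C2 to stand roughly equidistant from C8 and C9, and it judged that C9-C2 should be marginally the longer because C9 would have to lose its carbonyl character as well.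

A careful reader wants the shape of the path settled before anything else. The calculation locates a saddle point with a single imaginary frequency of 767i cm-1, and the path has a single stage.

The next thing to know is the height of that saddle point. Unless something else is named, an energy here is an electronic energy at M06-2X/def2-TZVP on geometries from B3LYP-D3(BJ)/def2-SVP in the gas phase, and a barrier is counted from the minimum at the reactant end of the path. On that footing the climb comes out as a barrier of 91.4 kcal/mol in electronic energy above the minimum at the reactant end of the path at M06-2X/def2-TZVP//B3LYP-D3(BJ)/def2-SVP in the gas phase. The blind forecast of 58.0 kcal/mol for the barrier in electronic energy above the minimum at the reactant end of the path at M06-2X/def2-TZVP//B3LYP-D3(BJ)/def2-SVP in the gas phase came out 33.4 kcal/mol too low. Beside the climb stands a reaction energy in electronic energy between the minima at the two ends of the path at M06-2X/def2-TZVP//B3LYP-D3(BJ)/def2-SVP in the gas phase that comes to 7.7 kcal/mol. At this level the step is more uphill than the forecaster's guess of two ends close in energy would have it.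

Where, then, is the migrating carbon at the top? The bond that must break begins with C2-C8 at 1.53 Å at the reactant end of the path, and the optimised saddle structure has C2-C8 at 2.23 Å at the transition state. The forecast of 2.10 Å for C2-C8 came out 0.13 Å too short, which counts as a hit. The bond being made ends with C9-C2 at 1.52 Å at the product end of the path, and the saddle structure has C9-C2 at 2.27 Å at the transition state. The forecast of 2.18 Å for C9-C2 came out 0.09 Å too short, which counts as a hit.

The hydrogen is the other moving part, and its position needs its own check. The reactant has O1-H1 at 0.97 Å at the reactant end of the path. The saddle structure holds O1-H1 at 1.48 Å at the transition state and O3-H1 at 1.06 Å. The product has O3-H1 at 0.98 Å at the product end of the path.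

Which motions make up the crossing itself? O1-H1 makes up 41% of the stretching of the four forming and breaking bonds in the imaginary mode, and C9-C2 makes up 24% of the stretching of the four forming and breaking bonds in the imaginary mode.

Lengths alone leave open how far each bond has come, so a second measure is needed. Bond orders are Wiberg bond orders in the IAO basis and charges are IAO charges, at B3LYP-D3(BJ)/def2-SVP. What of the two carbon-oxygen bonds at the top? The calculation has a bond order of 1.53 for C8-O1 at the transition state and a bond order of 1.25 for C9-O3. The nitrogen bridge carries a bond order of 0.89 for N4-C8 and a bond order of 1.08 for C9-N4.

Does charge gather on the migrating carbon? The calculation sets a charge of -0.41 e on C2 at the reactant end of the path beside a charge of -0.65 e on C2 at the transition state. For the carbon it departs from, the pair is a charge of 0.34 e on C8 at the reactant end of the path and a charge of 0.43 e on C8 at the transition state.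

One question remains: where on the path does the saddle point lie? C9-C2 has made 29% of its change in bond order, and C2-C8 has made 65% of its change in bond order. For the hydrogen, O1-H1 has made 81% of its change in bond order, and O3-H1 has made 79% of its change in bond order. On average the four forming and breaking bonds stand at 64% of their change in bond order. The blind forecast that the transition state would be central does not hold: the saddle point is late.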